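Good, let us begin at the reactant end of the path, before any bond has started to change, with two molecules on the board. The reaction as drawn is `COC(=O)[N:3]=[N+:8]=[N-:5].C/[CH:1]=[CH:4]/C=O>>COC(=O)[N:3]1[N:8]=[N:5][C@H:1](C)[C@H:4]1C=O`. The step drawn here, read from left to right, is a 1,3-dipolar cycloaddition of an azide to an alkene.

Take the left-hand molecule. It is a chain of three nitrogens, N3, N8 and N5. N3 carries the ester group, joined through its carbonyl carbon. N8, in the middle, bears a formal positive charge, and N5, at the end, bears a formal negative charge. Now the right-hand molecule. It has a carbon-carbon double bond, C4-C1. C1 carries the methyl group and C4 carries the aldehyde group.

Compare the two sides of the arrow. Two new bonds form: N3-C4 joins the ester-bearing nitrogen to the aldehyde-bearing carbon, and N5-C1 joins the end nitrogen to the methyl-bearing carbon. C4-C1 drops to a single bond, and so does N3-N8. N8-N5 is drawn double on both sides of the arrow. Count round the drawn product and you find a ring of five atoms, three nitrogens and two carbons, and no formal charges.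

Two conventions, then we walk the path. Unless something else is named, barriers are counted from the complex of the two partners and given in electronic energy, in the gas phase, at B3LYP-D3(BJ)/def2-SVP. The bond orders are of Wiberg's kind, in the IAO basis.

How far apart stand N3 and C4, and N5 and C1, near the start of the stretch in which the bonds change? Once 1% of the stretch of the path in which the bonds change lies behind, the electronic energy at B3LYP-D3(BJ)/def2-SVP in the gas phase has come to 12.6 kcal/mol above the complex of the two partners; N3-C4 measures 2.51 Å (bond order 0.05), N5-C1 measures 2.62 Å (0.06).

Where does the transition state lie? The transition state comes at 45% of the stretch of the path in which the bonds change. How far have the two forming bonds come at that saddle point? Early or late is judged here by the bond orders: on average the two forming bonds have come 36% of their way at the transition state (early under 40%, late over 60%), which makes it early; the place on the way, in per cent of the stretch, is a second measure. How high does that saddle point stand? In the calculation you get a barrier that comes to 22.0 kcal/mol above the complex of the two partners, in electronic energy at B3LYP-D3(BJ)/def2-SVP in the gas phase. Right beside it stands a barrier that comes to 26.0 kcal/mol above the complex of the two partners, in electronic energy at ωB97M-V/def2-TZVP//B3LYP-D3(BJ)/def2-SVP in the gas phase. The path has a single stage.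

And N3-C4 and N5-C1 on the product side of the saddle point, how do they measure now? Once 77% of the stretch of the path in which the bonds change lies behind, the electronic energy at B3LYP-D3(BJ)/def2-SVP in the gas phase has come to 10.0 kcal/mol above the complex of the two partners; N3-C4 measures 1.87 Å (bond order 0.66), N5-C1 measures 1.66 Å (0.82). Mind you, the point at 77% of that stretch is not the path's end: its energy stands 28.0 kcal/mol above the minimum at the product end of the path. The calculation gives a reaction energy of -18.0 kcal/mol between the minima at the two ends of the path, in electronic energy at B3LYP-D3(BJ)/def2-SVP in the gas phase.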